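`CC(=O)[N-:8]/[N+:6](C)=[N:4]/C(F)F.FC(F)[C:5]#[CH:7]>>CC(=O)[N:8]1[N:6](C)[N:4](C(F)F)[CH:7]=[C:5]1C(F)F`

`CC(=O)[N-:8]/[N+:6](C)=[N:4]/C(F)F.FC(F)(F)[C:5]#[CH:7]>>CC(=O)[N:8]1[N:6](C)[N:4](C(F)F)[CH:7]=[C:5]1C(F)(F)F`

Taken from left to right as drawn, each of the two reactions is a 1,3-dipolar cycloaddition of an azimine to an alkyne.

Same in both members: the azimine on the left-hand side, `CC(=O)[N-:8]/[N+:6](C)=[N:4]/C(F)F`. It has three nitrogens in a row, N8, N6 and N4. N8 carries the acetyl group and a formal negative charge, N6 carries a methyl group and a formal positive charge, and N4 carries a difluoromethyl group and is double-bonded to N6. Its partner on the left-hand side is a terminal alkyne in each case, with C5 triple-bonded to C7 and a hydrogen on C7.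

The right-hand side of each reaction is one molecule with a ring of five atoms: N8, N6, N4, C7 and C5. Two bonds form, N4-C7 and N8-C5, and they are the same two in both members. N4-N6 drops to a single bond. C7-C5 is triple on the left-hand side and double on the right-hand side. The formal charges on N8 and N6 are gone from the right-hand side.

One group is changed: the group on C5. The difluoromethyl member has a difluoromethyl group there, and the trifluoromethyl member has a trifluoromethyl group. On the left-hand side this group stands directly on an atom whose bonds change, the alkyne carbon C5. On the right-hand side it stands on that same atom, now a ring carbon bonded to N8 and C7.

The four reaction energies are computed at B3LYP-D3(BJ)/def2-SVP for the gas phase; reactants and products keep the structures optimised at B3LYP-D3(BJ)/def2-SVP, where their harmonic frequencies are computed as well; lower means further towards the negative; at 1.0 kcal/mol or less apart, two reaction energies are too close to call; one definition serves both members: right-hand side less left-hand side, taken between the separate, relaxed molecules of the two sides; free energy is meant at 298.15 K, with each molecule as an ideal gas at 1 atm; both reactions join two molecules into one; the entropy lost with the free motion of two molecules enters only the free energy, with a plus sign.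

In electronic energy the reaction energy of the difluoromethyl member is -72.1 kcal/mol and that of the trifluoromethyl member -72.5 kcal/mol: a difference of 0.4 kcal/mol, too close to call.

In free energy the difluoromethyl member shows a reaction energy of -53.7 kcal/mol, the trifluoromethyl member one of -55.4 kcal/mol: the trifluoromethyl member is lower in reaction energy by 1.7 kcal/mol.

On paper, the trifluoromethyl member's reaction forwards and the difluoromethyl member's backwards add up to an exchange, whose energy is the trifluoromethyl member's reaction energy less the difluoromethyl member's.

The shifts from electronic energy to free energy are +18.4 kcal/mol (the difluoromethyl member) and +17.1 kcal/mol (the trifluoromethyl member); with its sign, the difference is -0.4 kcal/mol before and -1.7 kcal/mol after the change, 1.3 kcal/mol apart.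

The count for this class covers 570 pairs built from 377 reactions: the median shift of a reaction energy is 17.1 kcal/mol in size, the median change of a difference 0.7 kcal/mol; eight in ten differences change by 1.3 kcal/mol or less; ranking is possible in electronic energy for 447 pairs: in free energy the ranking comes out the same in 418, opposite in 1, too close to call in 28; the pairs counted for the class include this pair.

If a further pair from the class is to be judged, carry the difference in electronic energy over unchanged; eight times out of ten the difference in free energy lies within 1.3 kcal/mol of that; in 418 of the 447 ranked pairs the lower member stays the same; one reaction energy alone shifts by 17.1 kcal/mol in the median, at least double the 0.7 kcal/mol of a difference; the accuracy of the harmonic treatment is not what these counts test.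

Carried over unchanged, this pair's difference would be off by 1.3 kcal/mol, within the 1.3 kcal/mol allowed; the call is too close in electronic energy; in free energy the lower reaction energy belongs to the trifluoromethyl member.

How often such an estimate holds was counted on some computed cases of the class; for further cases it may hold less often.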